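`C[C:1](=[CH2:2])[C:6](Cl)=[CH2:9].[CH2:3]=[O:5]>>C[C:1]1=[C:6](Cl)[CH2:9][O:5][CH2:3][CH2:2]1`

`C[C:1](=[CH2:2])[C:6](F)=[CH2:9].[CH2:3]=[O:5]>>C[C:1]1=[C:6](F)[CH2:9][O:5][CH2:3][CH2:2]1`

As drawn, from left to right, either reaction is a hetero-Diels-Alder reaction of a diene with a heterodienophile.

The single change between the two structures is the group on C6: the chloro member has a chlorine atom there, the fluoro member a fluorine atom. Everything else is common to both. In each, the diene is a butadiene with C2 and C9 as its methylene ends, a methyl group on C1 and the halogen on C6; its partner is formaldehyde, with C3 as the carbon and O5 as the oxygen. In both members C2-C3 forms and C9-O5 forms, and no bond breaks outright. C3-O5 drops to a single bond, as do C2-C1 and C6-C9, while C1-C6 rises to a double bond. The halogen sits on an inner diene carbon that enters neither new bond, next to C9, the carbon that forms the bond to O5. Each product is a six-membered ring with one oxygen atom, a dihydropyran carrying the methyl group and the halogen on adjacent ring carbons.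

Either member's barrier starts from the separated molecules; both kinds of energy are asked on one set of geometries, optimised at B3LYP-D3(BJ)/def2-SVP, with the harmonic frequencies from there; the barriers are told at B3LYP-D3(BJ)/def2-SVP, in the gas phase, all of them; no lower barrier is named where the two lie within 1.0 kcal/mol; 298.15 K and 1 atm, ideal gas, are the conditions of the free energies; at the saddle point the two molecules move as one: of two molecules' translation and rotation only one molecule's is left, and the free energy counts that loss where the electronic energy does not.

The chloro member's barrier stands at 16.7 kcal/mol and the fluoro member's at 18.9 kcal/mol in electronic energy: the two lie 2.2 kcal/mol apart, and the chloro member has the lower barrier.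

For the chloro member the barrier in free energy is 30.5 kcal/mol, for the fluoro member it is 32.3 kcal/mol; between the two lies a gap of 1.8 kcal/mol, the chloro member being the lower.

From electronic energy to free energy the chloro member's barrier moves by +13.8 kcal/mol and the fluoro member's by +13.4 kcal/mol: the gap (the fluoro member's barrier less the chloro member's) goes from +2.2 kcal/mol to +1.8 kcal/mol and so moves by 0.4 kcal/mol.

Taking the counted pairs of the class together, 509 pairs of 516 reactions, by size, the median move is 15.2 kcal/mol for a barrier and 0.4 kcal/mol for a gap, and eight gaps of ten move by 0.7 kcal/mol or less; the order that is called in electronic energy, in 357 pairs, stands in free energy in 325, is turned round in none and is too close to call in 32; the count holds this pair too.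

As for a further pair of this class, what the gap is in electronic energy serves as the estimate in free energy, and 0.7 kcal/mol is what eight of ten keep within; against a gap's 0.4 kcal/mol, a barrier's own median move is 15.2 kcal/mol: twice as much or more; the 0.7 kcal/mol comes from the spread of the gaps' moves and holds nothing of the error of the harmonic treatment.

Worked on this pair: a move of 0.4 kcal/mol, within the 0.7 kcal/mol that eight of ten keep; the chloro member has the lower barrier in electronic energy and in free energy alike: the order holds.

How often such an estimate holds was counted on some computed cases of the class; for further cases it may hold less often.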